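Which bonds have to be made and broken in `O=[N+]([O-])c1ccc[c:4](-[c:7]2[n:3][o:9][c:6](=O)[o:5]2)c1>>O=[C:6]=[O:9].O=[N+]([O-])c1ccc[c:4]([N:3]=[C:7]=[O:5])c1`?

As drawn, from left to right, this step is a loss of carbon dioxide from a dioxazolone to an isocyanate (the Lossen type).

Start with the bonds by their labels. C4-N3 forms, and C4-C7, N3-O9 and C6-O5 break. C4 passes from C7 to N3. C7-O5 rises to a double bond, and O9-C6 also rises to a double bond.

Now take the molecules one at a time. The reactant, `O=[c:6]1[o:9][n:3][c:7](-[c:4]2cccc([N+](=O)[O-])c2)[o:5]1`, is built on a five-membered ring of two carbons, two oxygens and one nitrogen. Walking round that ring, C7 is double-bonded to N3, N3 is joined to O9, O9 to C6, C6 to O5, and O5 closes back onto C7. C6 also bears a carbonyl oxygen outside the ring, and that oxygen has no label. C7 bears a benzene ring through C4. The same benzene ring has a nitro group meta to C4, drawn with a positive nitrogen and a negative oxygen. None of N3, C6 and C7 bears a hydrogen.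

The product side has two separate molecules. One is carbon dioxide, `O=[C:6]=[O:9]`, in which C6 stands between O9 and the unlabelled oxygen, with a double bond to each. The other is the isocyanate `[O:5]=[C:7]=[N:3][c:4]1cccc([N+](=O)[O-])c1`, in which C4 of the benzene ring is bonded to N3, N3 is double-bonded to C7, and C7 is double-bonded to O5, which ends the chain.

The geometries come from B3LYP-D3(BJ)/def2-SVP and stay the same at both levels; each reaction energy is taken between the separate, relaxed molecules of the two sides; the energies are electronic, in the gas phase.

The reaction energy of this step is -40.9 kcal/mol at M06-2X/def2-TZVP, -39.3 kcal/mol at ωB97M-V/def2-TZVP, a shift of +1.6 kcal/mol.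

For this class (256 counted steps), the median shift is +1.6 kcal/mol, with eight of ten between +1.4 kcal/mol and +1.9 kcal/mol; this step is among those counted and lies inside that span.

On a further step of the class, add 1.6 kcal/mol to its reaction energy at M06-2X/def2-TZVP to estimate the one at ωB97M-V/def2-TZVP, with a margin of 0.3 kcal/mol (how far the span above reaches from its median); the margin tells how well the one level can stand in for the other in this class, not how accurate either is.

Worked on this step, -40.9 kcal/mol plus 1.6 kcal/mol makes -39.3 kcal/mol: the value at ωB97M-V/def2-TZVP, to the tenth.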